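`C[Se@:5]([CH2:4][C:3](C1CCCC1)=[CH2:6])=[O:9]`

The bonds on our board today are C6-O9 and C4-Se5, in the step `C[Se@:5]([CH2:4][C:3](C1CCCC1)=[CH2:6])=[O:9]>>C[Se:5][O:9][CH2:6][C:3](C1CCCC1)=[CH2:4]`. C6-O9 forms and C4-Se5 breaks. Let us read the left side slowly. Se5 carries a methyl group, the oxygen O9 and the methylene carbon C4. C4 is joined to C3, and C3 bears the cyclopentane ring and a double bond to the methylene end C6. On the right, O9 stands between Se5 and C6, and the methyl group stays on Se5. C3-C4 rises to a double bond, C6-C3 drops to a single bond, and Se5-O9 drops to a single bond.

As drawn, from left to right, this step is a [2,3]-sigmatropic rearrangement of an allylic sulfoxide or selenoxide (the Mislow-Evans type).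

In the calculation, the reacting atoms C3, C4, Se5, O9 and C6 form a ring of five atoms at the saddle point. That saddle point and the minima on both sides were optimised at B3LYP-D3(BJ)/def2-SVP, and every other level we write up here is a single point on those structures. So we have two questions for this one saddle point. How high is the barrier, and what does each level give for it?

The level is B3LYP-D3(BJ)/def2-SVP in the gas phase, the energies are given in electronic energy and a barrier is counted from the reactant at its lowest located minimum, unless something else is named. We begin with the geometry's own level, which gives a barrier of 11.3 kcal/mol above the reactant at its lowest located minimum, in electronic energy at B3LYP-D3(BJ)/def2-SVP in the gas phase. Our next column is B3LYP/6-31G(d), and its single point gives a barrier of 12.3 kcal/mol above the reactant at its lowest located minimum, in electronic energy at B3LYP/6-31G(d)//B3LYP-D3(BJ)/def2-SVP in the gas phase. The remaining column is M06-2X/def2-TZVP, with a barrier of 19.6 kcal/mol above the reactant at its lowest located minimum, in electronic energy at M06-2X/def2-TZVP//B3LYP-D3(BJ)/def2-SVP in the gas phase.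

Now we turn to the far end of the path, where O9 is bonded to C6. Where does the product lie on each level? The geometry's own level gives a reaction energy of -17.0 kcal/mol between the reactant and the product, each at its lowest located minimum, in electronic energy at B3LYP-D3(BJ)/def2-SVP in the gas phase. Beside it we write a reaction energy of -17.8 kcal/mol between the reactant and the product, each at its lowest located minimum, in electronic energy at B3LYP/6-31G(d)//B3LYP-D3(BJ)/def2-SVP in the gas phase. The third entry is a reaction energy of -13.9 kcal/mol between the reactant and the product, each at its lowest located minimum, in electronic energy at M06-2X/def2-TZVP//B3LYP-D3(BJ)/def2-SVP in the gas phase.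

Back at the saddle point, we ask how large the gap is between the barrier at the geometry's own level and the barrier in our last column. From B3LYP-D3(BJ)/def2-SVP to M06-2X/def2-TZVP//B3LYP-D3(BJ)/def2-SVP the barrier, counted from the reactant at its lowest located minimum, rises by 8.3 kcal/mol; both barriers are in electronic energy in the gas phase.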